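`[CH:2]#[N+:3][CH2-:6].CCO[C:1]#[CH:5]>>CCO[C:1]1=[CH:5][CH:2]=[N:3][CH2:6]1`

`[CH:2]#[N+:3][CH2-:6].COC[C:1]#[CH:5]>>COC[C:1]1=[CH:5][CH:2]=[N:3][CH2:6]1`

One class holds both reactions shown: taken from left to right as drawn, either one is a 1,3-dipolar cycloaddition of a nitrile ylide to an alkyne.

The single change between the two structures is the group on C1: ethoxy in the ethoxy member, methoxymethyl in the methoxymethyl member. In both reactions the left-hand side holds two molecules: the nitrile ylide, with C2 triply bonded to N3 and N3 bonded to the methylene carbon C6, and an alkyne with its triple bond between C1 and C5. N3 bears a positive formal charge and C6 a negative one. The right-hand side holds one molecule, a five-membered ring of C1, C5, C2, N3 and C6. Two bonds are new there: C2-C5 and C6-C1. No bond is gone, but C5-C1 is a double bond on the right-hand side, the carbon-nitrogen triple bond has become a double bond, and the formal charges are absent. On both sides the changed group stands on C1, an atom whose bonds change: the ethoxy member has its oxygen directly on C1, and the methoxymethyl member has a methylene carbon on C1 and its oxygen on that carbon.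

Either member's reaction energy is a difference between the separate, relaxed molecules of the two sides: right-hand side less left-hand side; the reaction energies compared are electronic ones, from the single level B3LYP-D3(BJ)/def2-SVP; the same structures, those optimised in the gas phase, are used in both media; reaction energies are ranked with their signs, the more negative being the lower, and not ranked at 1.0 kcal/mol or less apart. Taken in the gas phase, the reaction energy is -103.1 kcal/mol in the ethoxy member's case and -94.3 kcal/mol in the methoxymethyl member's; the ethoxy member's reaction energy is the lower of the two, by 8.8 kcal/mol. The ethoxy member has a reaction energy of -102.5 kcal/mol in a conductor-like polarizable continuum model of toluene, the methoxymethyl member one of -93.6 kcal/mol: a difference of 8.9 kcal/mol, and the ethoxy member lies lower. Run the methoxymethyl member's reaction forwards and the ethoxy member's backwards, on paper: the energy of that exchange is the methoxymethyl member's reaction energy less the ethoxy member's. As the medium changes, the ethoxy member's reaction energy shifts by +0.6 kcal/mol, the methoxymethyl member's by +0.7 kcal/mol; the difference reads +8.8 kcal/mol in the gas phase and +8.9 kcal/mol in the conductor-like model of toluene and so changes by 0.1 kcal/mol. The count for this class covers 330 pairs built from 305 reactions: a pair's difference changes by a median of 0.2 kcal/mol, against 0.6 kcal/mol for a reaction energy alone, both as sizes; in eight pairs out of ten the change is 0.3 kcal/mol or less; for the 193 pairs that can be ranked in the gas phase, the ranking in the conductor-like model of toluene is the same in 183, reversed in none and too close to call in 10; this pair was itself counted for the class. For one more pair from the class, the difference in the gas phase is kept as the estimate in the conductor-like model of toluene, with 0.3 kcal/mol either way covering eight cases out of ten; in 183 of the 193 ranked pairs the lower member stays the same; a difference changes by 0.2 kcal/mol in the median, a reaction energy on its own shifts by 0.6 kcal/mol: at least twice as much; what is measured is the change of medium, not the error of the continuum model. Held against that rule, this pair's difference changes by 0.1 kcal/mol, within the rule's 0.3 kcal/mol; and the ethoxy member keeps the lower reaction energy from the gas phase to the conductor-like model of toluene.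

How often such an estimate holds was counted on some computed cases of the class; for further cases it may hold less often.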